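`C[S@:6](=O)[O:5][CH2:1][C:3](c1ccc([N+](=O)[O-])cc1)=[CH2:8]`

The bond C8-S6 has to form and the bond C1-O5 has to break in the reaction `C[S@:6](=O)[O:5][CH2:1][C:3](c1ccc([N+](=O)[O-])cc1)=[CH2:8]>>C[S@@:6](=O)([CH2:8][C:3](c1ccc([N+](=O)[O-])cc1)=[CH2:1])=[O:5]`. The step drawn here, read from left to right, is a [2,3] rearrangement of an allyl sulfinate to an allyl sulfone. The two molecules are isomers. In the reactant, S6 carries a methyl group, an unlabelled doubly bonded oxygen and O5, and the plain drawing marks it as a stereocentre. O5 is singly bonded to S6 and links it to C1, a methylene carbon. C1 is attached to C3, which bears a phenyl ring with a nitro group in the para position. C3 is joined by a double bond to C8, the methylene end of the alkene, and C8 carries no sulfur or oxygen on this side. In the product, the sulfur is bonded to carbon at the opposite end of the three-carbon unit. C8 is now a methylene carbon between S6 and C3. S6 is the centre of a sulfone group, carrying the methyl group, C8 and two doubly bonded oxygens, one of which is O5. With two alike oxygens on it, S6 is no stereocentre in the plain drawing of the product. O5-S6 rises to a double bond, and O5 has no other partner. C8-C3 drops to a single bond. C3-C1 rises to a double bond, and C1 becomes the methylene end of the new alkene, with hydrogen as its only other partner. Electronic energies in the gas phase are used throughout; each reaction energy is taken between the reactant and the product, each at its lowest located minimum; one set of geometries, optimised at B3LYP-D3(BJ)/def2-SVP, serves both levels. For this step the calculation gives a reaction energy of -7.4 kcal/mol at M06-2X/def2-TZVP and of -10.1 kcal/mol at ωB97M-V/def2-TZVP; the shift is -2.7 kcal/mol. Among the 97 steps counted for this class, the shift has a median of -2.1 kcal/mol, eight of ten from -2.4 kcal/mol to -1.8 kcal/mol; this step, one of those counted, lies under that span. With a further step of this class in hand, take 2.1 kcal/mol off the value at M06-2X/def2-TZVP, and the result estimates that step's reaction energy at ωB97M-V/def2-TZVP, with a margin of 0.3 kcal/mol (how far that span reaches from its median); the margin tells how well the one level can stand in for the other in this class, not how accurate either is. Applied to this step, the rule turns -7.4 kcal/mol into -9.5 kcal/mol (less 2.1 kcal/mol); at ωB97M-V/def2-TZVP the calculation gives -10.1 kcal/mol; the difference, 0.6 kcal/mol, is outside the margin.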